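What happens between the labelled atoms in `CO[B:8](OC)[CH2:7]/[CH:3]=[CH:4]/c1ccc(Br)cc1>>CO[B:8](OC)[C@H:4](c1ccc(Br)cc1)[CH:3]=[CH2:7]`, and what barrier does the calculation give for this step? As drawn, from left to right, this step is a 1,3-borotropic shift of an allylboron compound. The bond B8-C4 has to be made and the bond B8-C7 has to be broken. Boron leaves C7 for C4, the other end of the three-carbon chain C7, C3, C4. In the same step, C7-C3 rises to a double bond and C3-C4 drops to a single bond. The reactant is a neutral molecule with a three-coordinate boron atom, B8, which carries two methoxy groups and the methylene carbon C7. C7 is joined by a single bond to C3, and C3 is joined to C4 by a double bond drawn trans. C3 bears one hydrogen. C4 bears one hydrogen and a benzene ring with a bromine atom para to the point of attachment. Reactant and product have the same formula, so the step is the isomerisation of one molecule, with no partner and no atom lost. Neither methoxy group takes part in the drawn change, and neither does the ring bromine; every hydrogen stays on its carbon. New in the product are B8-C4 and the double bond C7-C3: C4 now bears boron, hydrogen, the bromophenyl ring and C3, and it is drawn as a stereocentre of one configuration, while C7 is a terminal methylene carbon. Gas phase, electronic energies, barriers from the reactant at its lowest located minimum; the geometries come from B3LYP-D3(BJ)/def2-SVP. Between M06-2X/def2-TZVP and ωB97M-V/def2-TZVP this step's barrier moves by +1.5 kcal/mol: from 40.5 kcal/mol to 42.0 kcal/mol. Eight of ten of the 49 steps of its class computed alike show a move between +1.3 kcal/mol and +1.7 kcal/mol, with a median of +1.6 kcal/mol: this step lies inside that span. What to allow for on a next step of this class computed alike: 0.3 kcal/mol around the barrier at M06-2X/def2-TZVP with the class's median added, as in eight of ten or more of these steps. For this step too the sum came within the allowance: 42.1 kcal/mol, 0.1 kcal/mol from its barrier at ωB97M-V/def2-TZVP; without the median added the miss is 1.5 kcal/mol; this step is itself among the 49 steps counted.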